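The forecaster saw what I see when a colleague sketches a substrate on the board: the structures, the bond that changes, the level, the medium and what was being asked. It saw no number from the calculation. The drawing is this: `CC(=O)c1cc(C)[c:1]([N:7]=[N+:9]=[N-:6])[n:8]c1>>CC(=O)c1cc(C)[c:1]2[n:8](c1)[n:6][n:9][n:7]2`. The starting material is a pyridine with three substituents. The azide chain sits on C1, the ring carbon joined to the ring nitrogen N8. The next ring carbon along carries a methyl group, and an acetyl group stands further round the ring. N7 is the azide nitrogen bound to C1, N9 is the middle one and N6 is the terminal one. The one bond drawn as new is N8-N6, so the chain curls back onto the ring nitrogen beside it. The product has a five-membered ring of four nitrogens and one carbon, fused to the six-membered ring.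

As drawn, from left to right, this step is an azide-tetrazole ring closure.

The forecaster reasoned that the lone pair on N8 would be donated into the end of the azide while the chain would bend out of its straight shape. It expected the acetyl group to pull electron density out of the ring and make that lone pair less available. It argued that the same group should also destabilize the fused product, on the mistaken premise that N8 would become formally positive at the ring junction: N8 is neutral as drawn, and formally positive only in charge-separated resonance forms. The forecaster thought the methyl group would push the chain toward N8. On balance it expected a barrier raised by the acetyl group above that of a plain azidopyridine. The forecaster reasoned that at the saddle point the chain should have begun to bend and the new bond should be partly formed. It pictured the N8-N6 distance there as lying between the gap in the open reactant and the final bond. It concluded that the transition state would be central.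

Now to the calculation, where unless something else is named, an energy here is a free energy (low modes after Grimme, 1 M) at ωB97M-V/def2-TZVP on geometries from B3LYP-D3(BJ)/def2-SVP in the gas phase and a barrier is counted from the reactant at its lowest located minimum. The balance between the two ends of the step comes first, and the closure shows a reaction energy of -3.0 kcal/mol in free energy (low modes after Grimme, 1 M) between the reactant and the product, each at its lowest located minimum at ωB97M-V/def2-TZVP//B3LYP-D3(BJ)/def2-SVP in the gas phase.

Before the height itself, a practical question: how much does the surrounding medium touch the climb? Two continuum models in two media give four answers. The barrier, counted from the reactant at its lowest located minimum, moves by 0.5 kcal/mol on the way from the gas phase into a conductor-like polarizable continuum model of toluene, at B3LYP-D3(BJ)/def2-SVP, in electronic energy: the two values count as about the same. Next, the barrier, counted from the reactant at its lowest located minimum, falls by 1.1 kcal/mol on the way from the gas phase into the SMD (solvation model based on density) continuum model of toluene, at B3LYP-D3(BJ)/def2-SVP, in electronic energy. Then, the barrier, counted from the reactant at its lowest located minimum, moves by 0.9 kcal/mol on the way from the gas phase into a conductor-like polarizable continuum model of acetonitrile, at B3LYP-D3(BJ)/def2-SVP, in electronic energy: the two values count as about the same. Finally, the barrier, counted from the reactant at its lowest located minimum, falls by 1.7 kcal/mol on the way from the gas phase into the SMD (solvation model based on density) continuum model of acetonitrile, at B3LYP-D3(BJ)/def2-SVP, in electronic energy.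

Now the height of the climb itself, across five methods. The barrier in free energy (low modes after Grimme, 1 M) above the reactant at its lowest located minimum in the gas phase, always with the saddle point and the minima on both sides as optimised at B3LYP-D3(BJ)/def2-SVP, comes to 20.0 kcal/mol at B3LYP-D3(BJ)/def2-SVP, 17.4 kcal/mol at B3LYP-D3(BJ)/6-31G(d), 20.6 kcal/mol at ωB97X-D/6-311+G(d,p), 21.5 kcal/mol at ωB97X-D/def2-SVP and 19.8 kcal/mol at ωB97M-V/def2-TZVP. The blind forecast of 24.0 kcal/mol for the barrier in free energy (low modes after Grimme, 1 M) above the reactant at its lowest located minimum at ωB97M-V/def2-TZVP//B3LYP-D3(BJ)/def2-SVP in the gas phase proved 4.2 kcal/mol too high.

The new ring bond comes next. The closed product has an N8-N6 distance of 1.36 Å at the product end of the path. The optimised saddle point has an N8-N6 distance of 1.99 Å at the transition state. The forecast of 1.95 Å for N8-N6 proved 0.04 Å too short, which counts as a hit.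

What about the bonding at that point? The charges are IAO charges and the bond orders are of Wiberg's kind, in the IAO basis, at B3LYP-D3(BJ)/def2-SVP. The saddle point carries a bond order of 0.44 for N8-N6 at the transition state, beside a bond order of 1.20 for C1-N7 and a bond order of 2.11 for N9-N6. N8-N6 has covered 36% of the way to its product bond order. The two atoms that join start out with N8 with a charge of -0.31 e at the reactant end of the path and N6 with a charge of -0.12 e. At the saddle point the same pair has N8 with a charge of -0.18 e at the transition state and N6 with a charge of -0.06 e. Along the path the bonds change in one stage. As for where the saddle point stands on the path, the blind forecast that the transition state would be central does not hold: the transition state is early.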